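`COC(=O)[C:4]1=[C:9](Cl)[CH2:7][C:1](=[O:6])[CH2:3]1`

Bonds C7-C1 and C3-C1 have to break in the reaction `COC(=O)[C:4]1=[C:9](Cl)[CH2:7][C:1](=[O:6])[CH2:3]1>>COC(=O)[C:4]([C:9](Cl)=[CH2:7])=[CH2:3].[C-:1]#[O+:6]`. As drawn, from left to right, this step is a cheletropic loss of carbon monoxide from a cyclic ketone to a diene.

The reactant `COC(=O)[C:4]1=[C:9](Cl)[CH2:7][C:1](=[O:6])[CH2:3]1` is a cyclopentenone, a five-membered carbocycle whose ring runs from C1 through C3, C4, C9 and C7 and back to C1. C1 is the ketone carbon and carries O6 as its carbonyl oxygen. It stands between two methylene carbons, C3 on one side and C7 on the other, and each of these bears two hydrogens. C4 and C9, the two ring atoms that have no bond to C1, are joined by the ring's double bond. C4 bears a methyl ester group, attached through the ester's carbonyl carbon, and is bonded to C3. C9 bears a chlorine atom and is bonded to C7. Neither C4 nor C9 carries a hydrogen. The two methylene carbons are therefore unlike: C3 is attached to the carbon with the ester, C7 to the carbon with the chlorine.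

The two bonds that break both end at C1. C1 leaves with O6 as carbon monoxide, `[C-:1]#[O+:6]`, and C1-O6, a double bond in the ketone, is a triple bond as drawn there. No bond forms between atoms that were unbonded. The five-membered ring is gone, and the open-chain diene `[CH2:7]=[C:9](Cl)[C:4](=[CH2:3])C(=O)OC` remains: C7-C9 rises to a double bond, C4-C3 rises to a double bond, and C9-C4 drops to a single bond. C7 and C3 are now methylene ends.

Gas phase, electronic energies, barriers from the reactant at its lowest located minimum; the geometries come from B3LYP-D3(BJ)/def2-SVP. From M06-2X/def2-TZVP to ωB97M-V/def2-TZVP this step's barrier goes from 55.0 kcal/mol to 57.0 kcal/mol: by +2.0 kcal/mol. That move has a median of +2.4 kcal/mol in its class (378 steps computed alike) and runs from +2.0 kcal/mol to +2.7 kcal/mol in eight of ten: this step lies at the lower edge of that span. Add the class's median to a barrier at M06-2X/def2-TZVP: in eight of ten or more of these steps the sum lay within 0.4 kcal/mol of the barrier at ωB97M-V/def2-TZVP; on a next step of the class allow for as much. For this step the sum is 57.4 kcal/mol and the barrier at ωB97M-V/def2-TZVP 57.0 kcal/mol: 0.4 kcal/mol apart, within the allowance.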